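Bonds to make and break in this step, labels as drawn: `c1ccc([N+:9](=[CH2:2])[O-:4])cc1.N#CC[CH:6]=[CH2:1]>>N#CC[C@H:6]1[O:4][N:9](c2ccccc2)[CH2:2][CH2:1]1`. The step drawn here, read from left to right, is a 1,3-dipolar cycloaddition of a nitrone to an alkene. Two new bonds appear on the right: C2-C1 forms between two methylene carbons, and O4-C6 forms at the carbon that bears the cyanomethyl group. No pair of atoms bonded on the left comes apart on the right. C2-N9 drops to a single bond, and C1-C6 drops to a single bond. On the left, the nitrone is `[CH2:2]=[N+:9]([O-:4])c1ccccc1`: N9 carries the phenyl ring, a formal plus charge and the double bond to the methylene carbon C2, and O4, singly bonded to N9, carries a formal minus charge. The alkene is `[CH2:1]=[CH:6]CC#N`, a nitrile with a terminal double bond: C1 is its methylene end, and C6 carries one hydrogen and the cyanomethyl group. On the right stands `N#CC[C@@H:6]1[CH2:1][CH2:2][N:9](c2ccccc2)[O:4]1`, an isoxazolidine, a saturated five-membered ring with its oxygen and nitrogen adjacent. The ring runs O4, N9, C2, C1, C6 and back to O4. N9 and O4 carry no formal charge there. C6 is now a stereocentre, drawn in one configuration. The geometries come from B3LYP-D3(BJ)/def2-SVP and stay the same at both levels; electronic energies in the gas phase are used throughout; a reaction energy is the difference between the separate, relaxed molecules of the two sides. The reaction energy of this step is -39.2 kcal/mol at B3LYP-D3(BJ)/def2-SVP, -41.6 kcal/mol at ωB97M-V/def2-TZVP; that is a shift of -2.4 kcal/mol. Over 482 counted steps of this class, the shift has its median at -3.8 kcal/mol; -6.0 kcal/mol to -2.4 kcal/mol holds eight of ten; this step, one of those counted, lies at the upper end of that span. With a further step of this class in hand, the estimate of the reaction energy at ωB97M-V/def2-TZVP is the value at B3LYP-D3(BJ)/def2-SVP less 3.8 kcal/mol, usually to within 2.2 kcal/mol, that span's farthest reach from its median; it is the shift's spread that the margin measures: how near either level comes to the true value is another matter. Applied to this step, the rule turns -39.2 kcal/mol into -43.0 kcal/mol (less 3.8 kcal/mol); at ωB97M-V/def2-TZVP the calculation gives -41.6 kcal/mol; the difference, 1.4 kcal/mol, is inside the margin.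

How often such an estimate holds was counted on some computed cases of the class; for further cases it may hold less often.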